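Student: How high is the barrier for turning `N#C[C@H](N)C1CC1` into `[C-]#[N+][C@H](N)C1CC1`, and what does the transition state look like?

Let us begin where a forecaster began who saw only the drawn structures. The forecaster pictured the cyano group swinging round as a rigid unit on the carbon that carries it. The forecaster reasoned that this carbon would be tied strongly to neither end of the group at the top of the path. It thought that the group would then be held in a polarized way against a carbon with growing cationic character.

Before we go on, look at the drawing yourself: `N[C@H:4](C1CC1)[C:6]#[N:7]>>N[C@H:4](C1CC1)[N+:7]#[C-:6]`. C4 carries an amino group, a cyclopropyl ring and the cyano group. C4-C6 breaks and C4-N7 forms. C6 and N7 stay joined throughout, so the three reacting atoms make a ring of three at the transition state.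

Now the substituents. The forecaster argued that the amino group would feed its lone pair into the orbital emptying on the central carbon. It reasoned that the cyclopropyl ring should add support of its own. The barrier was therefore expected to be reduced from that of a plain alkyl case. On the geometry, the forecaster held that the triangle should leave both changing bonds stretched, since it must accommodate the short link inside the rotating group. It guessed that the breaking bond would be the longer of the two. The forecaster judged that the saddle point would be central.

Then comes the calculation, and the geometry is the place to start. The path sets out with C4-C6 at 1.49 Å at the reactant end of the path and arrives with C4-N7 at 1.45 Å at the product end of the path. Between them, the calculation gives C4-N7 at 2.33 Å and C4-C6 at 2.28 Å at the transition state.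

How far have the bonds changed there? A word on definitions: the bond orders are of Wiberg's kind, in the IAO basis and the charges are IAO charges, at B3LYP-D3(BJ)/def2-SVP. The saddle point carries a C4-C6 bond order of 0.23 at the transition state and a C4-N7 bond order of 0.18. By that count, C4-C6 stands at 79% of its change in bond order, while C4-N7 stands at 17% of its change in bond order. As for the sequence, along the path C4-C6 changes before C4-N7, and along the path the bonds change in one stage. For the pair as a whole, the two forming and breaking bonds have made 48% of their change in bond order on average at the transition state.

What of the charges that the forecaster's picture turned on? At the start the calculation finds a charge of -0.01 e on C4 at the reactant end of the path, a charge of 0.09 e on C6 and a charge of -0.24 e on N7. At the saddle point it finds a charge of 0.16 e on C4 at the transition state, a charge of -0.28 e on C6 and a charge of -0.37 e on N7.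

Only now do we need energies, and a convention goes with them: barriers are counted from the minimum at the reactant end of the path; unless something else is named they are given in electronic energy, in the gas phase, at ωB97M-V/def2-TZVP//B3LYP-D3(BJ)/def2-SVP. For your first question the calculation gives a 45.2 kcal/mol barrier in electronic energy above the minimum at the reactant end of the path at ωB97M-V/def2-TZVP//B3LYP-D3(BJ)/def2-SVP in the gas phase. Across the whole step it gives a reaction energy of 16.1 kcal/mol in electronic energy between the minima at the two ends of the path at ωB97M-V/def2-TZVP//B3LYP-D3(BJ)/def2-SVP in the gas phase.

That leaves the guesses, one at a time. On the height of the climb, the blind forecast of 41.0 kcal/mol for the barrier in electronic energy above the minimum at the reactant end of the path at ωB97M-V/def2-TZVP//B3LYP-D3(BJ)/def2-SVP in the gas phase came out 4.2 kcal/mol too low. On the bond being made, the blind forecast of 1.95 Å for C4-N7 at the transition state came out 0.38 Å too short. On the bond being given up, the forecast of 2.05 Å for C4-C6 came out 0.23 Å too short. On where the saddle point lies along the path, the blind forecast that the transition state would be central holds: the saddle point is central.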